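Start with what the drawing of `C/[CH:4]=[C:1](C)/[C:3](N)=[N:7]/N` shows. Four atoms in a row do the work: C4, C1, C3 and N7. C4 carries a methyl group and a hydrogen, C1 carries a methyl group, C3 carries an amino group, and N7 carries a second amino group. A double bond joins C4 to C1, a single bond joins C1 to C3, and a double bond joins C3 to N7.

What has to change to reach `C[C@@H:4]1[N:7](N)[C:3](N)=[C:1]1C`? The two ends of the chain are joined, so a ring of four atoms closes. C4-N7 forms. C1-C4 drops to a single bond, C3-C1 rises to a double bond, and C3-N7 drops to a single bond. C4 ends as a stereocentre in the ring.

What would one expect from these structures alone? The forecaster reasoned that the amino groups on C3 and N7 stabilise the open chain by conjugation and that the closed ring gives this up. It reasoned that the closure costs energy overall, so the transition state should come late along the forming bond. The forecaster argued that the cost of the small ring would be paid ahead of any return from the new bond, so the barrier should be high. It thought that the polarised nitrogen end and the methyl group on C4 would take something off that height. The forecaster concluded that no intermediate could intervene where a single new bond forms, so the path should run in one stage.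

Two conventions come ahead of the walk along the path. On energies, energies are given in electronic energy at B3LYP-D3(BJ)/def2-SVP in the gas phase, unless something else is named, and a barrier is counted from the minimum at the reactant end of the path. On bonding, bond orders are Wiberg bond orders in the IAO basis.

Where do the two chain ends stand near the start of the stretch? The thing to look at is the gap between C4 and N7: at 3% of the stretch of the path in which the bonds change the electronic energy at B3LYP-D3(BJ)/def2-SVP in the gas phase is 19.5 kcal/mol above the minimum at the reactant end of the path, with C4-N7 at 2.48 Å (bond order 0.12).

How high is the top of the path? The calculation gives a barrier of 40.6 kcal/mol in electronic energy above the minimum at the reactant end of the path at B3LYP-D3(BJ)/def2-SVP in the gas phase. On the same geometries the second level gives a barrier of 42.3 kcal/mol in electronic energy above the minimum at the reactant end of the path at ωB97M-V/def2-TZVP//B3LYP-D3(BJ)/def2-SVP in the gas phase. On the height: the blind forecast of 40.0 kcal/mol for the barrier in electronic energy above the minimum at the reactant end of the path at B3LYP-D3(BJ)/def2-SVP in the gas phase came out 0.6 kcal/mol too low, which counts as a hit.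

Where on the path does this top lie? According to the calculation, the transition state comes at 61% of the stretch of the path in which the bonds change. On the position: the blind forecast that the transition state would be late does not hold: judged by how far the bond changes have come, the transition state is central.

What does the ring look like beyond the top? Again the contact between the two ends is the thing to watch: at 75% of the stretch of the path in which the bonds change the electronic energy at B3LYP-D3(BJ)/def2-SVP in the gas phase is 37.6 kcal/mol above the minimum at the reactant end of the path, with C4-N7 at 1.82 Å (bond order 0.73).

Does anything interrupt the path between its two ends? On the shape of the path: the blind forecast that the path would run in one stage holds: the path runs in one stage.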